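Two bonds have to form and two have to break in `c1coc([C:2]2=[CH:11][CH2:5][CH2:8][CH:3]=[CH:1]2)c1.[CH2:12]=[CH2:4]>>c1coc(-[c:2]2[cH:1][cH:3][cH:8][cH:5][cH:11]2)c1.[CH3:12][CH3:4]`: H5-C12 and H8-C4 form, H5-C5 and C8-H8 break. As drawn, from left to right, this step is a transfer of two hydrogens from a dihydroarene to an alkene, drawn as one step. The left-hand molecule holds a six-membered ring of C2, C11, C5, C8, C3 and C1, and C2 carries a five-membered ring with one oxygen. In the six-membered ring C2-C11 and C3-C1 are drawn as double bonds, and C5-C8 as a single bond. C5 and C8 are neighbours, each with two hydrogens, and each gives one up: H5 leaves C5, H8 leaves C8. The other molecule is ethene, whose carbons C12 and C4 are joined by a double bond. H5 has to arrive on C12 and H8 on C4, and C12-C4 drops to a single bond, giving ethane. On the other side C5-C8 gains double-bond character, and the six-membered ring is drawn as a benzene ring that still bears the oxygen ring at C2. Each of the two hydrogens thus passes from a ring carbon to an ethene carbon. Open are the place of the transition state and the timing of these bond changes.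

Bond orders are Wiberg bond orders in the IAO basis. What follows is electronic energy at B3LYP-D3(BJ)/def2-SVP in the gas phase wherever nothing else is named, with each barrier counted from the complex of the two partners. The atoms to look at are H5 and H8, each with one distance to the ring and one to ethene. At 4% of the stretch of the path in which the bonds change the electronic energy at B3LYP-D3(BJ)/def2-SVP in the gas phase is 10.6 kcal/mol above the complex of the two partners, with H5-C12 at 1.95 Å (bond order 0.05), H8-C4 at 1.96 Å (0.05), H5-C5 at 1.11 Å (0.88), C8-H8 at 1.11 Å (0.88).

Do H5-C12 and H8-C4 change together, or one after the other? Along the path H5-C12 and H8-C4 change together. And the two bonds that break, H5-C5 and C8-H8: together, or one after the other? Along the path H5-C5 and C8-H8 change together. Along the path the bonds change in one stage.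

Where does the transition state lie? The transition state comes at 52% of the stretch of the path in which the bonds change, and judged by how far the bond changes have come, the transition state is early. Which of H5-C12 and H8-C4 has come further there? H5-C12 and H8-C4 are about equally far along at the transition state. And of H5-C5 and C8-H8? H5-C5 and C8-H8 are about equally far along at the transition state. The climb to this transition state comes out as a barrier of 26.8 kcal/mol in electronic energy above the complex of the two partners at B3LYP-D3(BJ)/def2-SVP in the gas phase. Beside it stands a barrier of 37.0 kcal/mol in electronic energy above the complex of the two partners at ωB97M-V/def2-TZVP//B3LYP-D3(BJ)/def2-SVP in the gas phase.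

Look again at H5 and H8 at the saddle point. At 52% of the stretch of the path in which the bonds change the electronic energy at B3LYP-D3(BJ)/def2-SVP in the gas phase is 26.8 kcal/mol above the complex of the two partners, with H5-C12 at 1.45 Å (bond order 0.39), H8-C4 at 1.49 Å (0.36), H5-C5 at 1.31 Å (0.53), C8-H8 at 1.28 Å (0.57). The point at 52% of that stretch is not the path's end: its energy stands 70.4 kcal/mol above the minimum at the product end of the path. The step has a -43.6 kcal/mol reaction energy in electronic energy between the minima at the two ends of the path at B3LYP-D3(BJ)/def2-SVP in the gas phase.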